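In `C=CC[N+:1](=[CH2:4])[O-:2].C[C:8]#[C:7]C=O>>C=CC[N:1]1[CH2:4][C:8](C)=[C:7](C=O)[O:2]1`, an allyl group sits on N1, next to the reacting atoms C4 and O2; a methyl group sits on C8 and an aldehyde group on C7. As drawn, from left to right, this step is a 1,3-dipolar cycloaddition of a nitrone to an alkyne.

What are the two molecules on the left? The nitrone `C=CC[N+:1](=[CH2:4])[O-:2]` carries a positive formal charge on N1 and a negative one on O2, and its methylene end, C4, is double-bonded to N1. The alkyne `C[C:8]#[C:7]C=O` is a four-carbon aldehyde in which C8 and C7 are joined by a triple bond.

What stands on the right? The one product, `C=CC[N:1]1[CH2:4][C:8](C)=[C:7](C=O)[O:2]1`, holds a ring of five atoms: N1, C4, C8, C7 and O2. Neither N1 nor O2 carries a formal charge on this side.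

Which bonds are new, and which are gone? Two bonds form: C4-C8 joins the methylene end of the nitrone to the alkyne carbon that bears the methyl group, and O2-C7 joins the oxygen to the alkyne carbon that bears the aldehyde group. No bond is lost outright. C4-N1 drops to a single bond, and C8-C7 drops to a double bond.

By reaction energy is meant the difference between the separate, relaxed molecules of the two sides; electronic energies in the gas phase are used throughout; only the level of the energy changes: the geometries are those of B3LYP-D3(BJ)/def2-SVP. This step's reaction energy is -52.0 kcal/mol at B3LYP-D3(BJ)/def2-SVP and -43.8 kcal/mol at B3LYP-D3(BJ)/def2-TZVP; that is a shift of +8.2 kcal/mol. Among the 416 steps counted for this class, the shift has a median of +7.6 kcal/mol, eight of ten from +6.4 kcal/mol to +8.9 kcal/mol; this step is among those counted and lies inside that span. As to a further step of the class, the class's rule gives its reaction energy at B3LYP-D3(BJ)/def2-TZVP as the one at B3LYP-D3(BJ)/def2-SVP plus 7.6 kcal/mol, allowing 1.3 kcal/mol, as far as that span reaches from the median; the margin is on the shift between the two levels alone, not on how accurate either level is. Applied to this step, the rule turns -52.0 kcal/mol into -44.4 kcal/mol (plus 7.6 kcal/mol); at B3LYP-D3(BJ)/def2-TZVP the calculation gives -43.8 kcal/mol; the difference, 0.6 kcal/mol, is inside the margin.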